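`O[CH:7]([OH:9])[NH:8][CH2:6][CH:3](O)O`

Trace the ring in which the bonds change: H9, O9, C7, N8, C6, C3, and back to H9. At the saddle point these reacting atoms form a ring of six atoms. Everything that happens in this step happens along that loop.

The starting molecule is `O[CH:7]([OH:9])[NH:8][CH2:6][CH:3](O)O`. N8 carries on one side C7, a carbon with two hydroxyl groups, and on the other side the methylene carbon C6, which is joined to C3, again a carbon with two hydroxyl groups. The hydrogen H9 sits on O9, one of the hydroxyl oxygens on C7. Going round the loop, O9-H9 breaks and C3-H9 forms. C7-N8 breaks, and C3-C6 breaks. C7-O9 rises to a double bond, and C6-N8 rises to a double bond. Three fragments leave the loop: `O=CO`, `OCO` and `C=N`. Written in full, the step is `O[CH:7]([OH:9])[NH:8][CH2:6][CH:3](O)O>>O[CH:7]=[O:9].O[CH2:3]O.[NH:8]=[CH2:6]`.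

What has to be known before any height is quoted? A barrier is always a barrier at some level, from some starting point. The convention comes before the energies: unless something else is named, an energy here is an electronic energy at B3LYP-D3(BJ)/def2-SVP in the gas phase, and a barrier is counted from the minimum at the reactant end of the path. The saddle point and the minima on both sides were optimised at B3LYP-D3(BJ)/def2-SVP; every other level is a single point on those structures.

Three bonds break and only one forms: how high is the saddle point above the reactant minimum, and what does each of the other levels say of it? Taken level by level, the barrier in electronic energy above the minimum at the reactant end of the path in the gas phase, always with the saddle point and the minima on both sides as optimised at B3LYP-D3(BJ)/def2-SVP, comes to 67.5 kcal/mol at B3LYP-D3(BJ)/def2-SVP, 67.7 kcal/mol at B3LYP/def2-SVP, 71.1 kcal/mol at M06-2X/def2-TZVP and 70.9 kcal/mol at ωB97M-V/def2-TZVP.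

What is the energy between the two ends of the path? For the geometry's own level the calculation finds a reaction energy of 9.7 kcal/mol in electronic energy between the minima at the two ends of the path at B3LYP-D3(BJ)/def2-SVP in the gas phase. The single point that leaves off the dispersion term has a reaction energy of 7.6 kcal/mol in electronic energy between the minima at the two ends of the path at B3LYP/def2-SVP//B3LYP-D3(BJ)/def2-SVP in the gas phase. Next comes a reaction energy of 16.9 kcal/mol in electronic energy between the minima at the two ends of the path at M06-2X/def2-TZVP//B3LYP-D3(BJ)/def2-SVP in the gas phase. The fourth level yields a reaction energy of 14.3 kcal/mol in electronic energy between the minima at the two ends of the path at ωB97M-V/def2-TZVP//B3LYP-D3(BJ)/def2-SVP in the gas phase.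

How far does each barrier stand from that of the geometry's own level, and which way? In the same order of levels, set against B3LYP-D3(BJ)/def2-SVP, B3LYP/def2-SVP//B3LYP-D3(BJ)/def2-SVP moves the barrier, counted from the minimum at the reactant end of the path, by 0.2 kcal/mol, which counts as about the same, both in electronic energy in the gas phase. Then, set against B3LYP-D3(BJ)/def2-SVP, M06-2X/def2-TZVP//B3LYP-D3(BJ)/def2-SVP raises the barrier, counted from the minimum at the reactant end of the path, by 3.6 kcal/mol, both in electronic energy in the gas phase. And for the fourth level, set against B3LYP-D3(BJ)/def2-SVP, ωB97M-V/def2-TZVP//B3LYP-D3(BJ)/def2-SVP raises the barrier, counted from the minimum at the reactant end of the path, by 3.3 kcal/mol, both in electronic energy in the gas phase.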